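`[H]/[O+:3]=[C-:2]/[CH2:6]C(C)=O`

Two bonds to one hydrogen carry this step: C6-H6 breaks and C2-H6 forms. The hydrogen H6 leaves the carbon C6, which also bears the acetyl group, and arrives at the neighbouring carbon C2, which bears the hydroxyl oxygen O3. The reactant is `[H]/[O+:3]=[C-:2]/[CH2:6]C(C)=O`, drawn with a formal negative charge at C2 and a formal positive charge at O3; the product is `CC(=O)/[CH:6]=[CH:2]/[OH:3]`, drawn with no formal charges. In the drawn structures C2-O3 drops to a single bond, and C2-C6 rises to a double bond. At the saddle point the atoms C2, C6 and H6 form a three-membered ring, and the changing bond C2-O3 lies outside that ring.

The saddle point and the minima on both sides of it were optimised once, and every other level enters as a single point on those structures. For the energies that come next, the level is B3LYP-D3(BJ)/def2-SVP in the gas phase and the energies are given in electronic energy, unless something else is named; a barrier is counted from the minimum at the reactant end of the path. Two things are open for this case. What does going from the level of the geometries to each of the other two levels do to the barrier? And how high is the barrier at each of the three?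

The shifts are taken in the order of the level names, beginning with the one that keeps the basis set of the geometries. For that change, set against B3LYP-D3(BJ)/def2-SVP, B3LYP/def2-SVP//B3LYP-D3(BJ)/def2-SVP moves the barrier, counted from the minimum at the reactant end of the path, by 0.1 kcal/mol, which counts as about the same, both in electronic energy in the gas phase. The second change leads to a level that differs in both parts of its name. Here, set against B3LYP-D3(BJ)/def2-SVP, ωB97M-V/def2-TZVP//B3LYP-D3(BJ)/def2-SVP raises the barrier, counted from the minimum at the reactant end of the path, by 1.4 kcal/mol, both in electronic energy in the gas phase. These statements concern this one saddle point and these three levels only; nothing beyond them has been examined.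

The barriers themselves come next, in that order of levels. For the shift of H6 from C6 to C2, keeping the structures of the saddle point and of the minima on both sides as B3LYP-D3(BJ)/def2-SVP gave them, the barrier in electronic energy above the minimum at the reactant end of the path in the gas phase is 21.2 kcal/mol at B3LYP-D3(BJ)/def2-SVP, 21.1 kcal/mol at B3LYP/def2-SVP and 22.6 kcal/mol at ωB97M-V/def2-TZVP.

The reaction energies of the step stand apart from the barriers. At the level of the geometries the calculation gives a reaction energy of -46.7 kcal/mol in electronic energy between the minima at the two ends of the path at B3LYP-D3(BJ)/def2-SVP in the gas phase. The first single point yields a reaction energy of -46.5 kcal/mol in electronic energy between the minima at the two ends of the path at B3LYP/def2-SVP//B3LYP-D3(BJ)/def2-SVP in the gas phase. The remaining single point comes out as a reaction energy of -42.5 kcal/mol in electronic energy between the minima at the two ends of the path at ωB97M-V/def2-TZVP//B3LYP-D3(BJ)/def2-SVP in the gas phase.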